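The reactant `N[c:8]1[c:6]([NH2:2])[c:1]1=[NH:7]` is a ring of three carbon atoms, and every one of them carries a nitrogen substituent. C1 bears the exocyclic imine nitrogen N7, C6 bears the amino nitrogen N2, and C8 bears a further amino group. The product `N[C:8]([C-:6]=[NH2+:2])=[C:1]=[NH:7]` is an open chain. In it C8 stands in the middle, joined to C1 on one side and to C6 on the other, while C1 and C6 are no longer bonded to each other. As drawn, one bond is cut: C6-C1 breaks. Beside it, C6-N2 rises to a double bond, and the drawing puts a formal negative charge on C6 and a formal positive charge on N2. C1 ends up as the middle atom of a cumulated unit between C8 and N7.

From the structures alone, one would expect the opening of the small ring to be paid for by giving up the delocalisation over the three ring carbons. The forecaster reasoned that the charge-separated product should find no great stabilisation without a surrounding medium. Weighing these against each other, the forecaster expected a barrier of middling height. The forecaster argued that the breaking bond would have to stretch a good deal before charge separation and cumulene formation could pay off, so that the transition state should lie on the product side. It reasoned that a single bond breaks and the remaining electrons would reorganise continuously, so that the path should run without an intermediate halt.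

Following the path needs two conventions. For the energies, the level is B3LYP-D3(BJ)/def2-SVP in the gas phase and the energies are given in electronic energy, unless something else is named; a barrier is counted from the minimum at the reactant end of the path. For the bonds, bond orders are Wiberg bond orders in the IAO basis.

The quantity to watch is the distance between the two ring carbons that part. On the climb, at 25% of the stretch of the path in which the bonds change the electronic energy at B3LYP-D3(BJ)/def2-SVP in the gas phase is 21.5 kcal/mol above the minimum at the reactant end of the path, with C6-C1 at 1.47 Å (bond order 0.92). The next place to look is the region around the top of the profile, where the ring of three reacting atoms is opening. Beyond the top, at 51% of that stretch the energy is 28.1 kcal/mol, with C6-C1 at 1.89 Å (bond order 0.60).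

How high is the top itself? The optimised saddle point corresponds to a barrier in electronic energy above the minimum at the reactant end of the path at B3LYP-D3(BJ)/def2-SVP in the gas phase that comes to 29.1 kcal/mol. A single-point energy on the same geometries gives a barrier in electronic energy above the minimum at the reactant end of the path at ωB97M-V/def2-TZVP//B3LYP-D3(BJ)/def2-SVP in the gas phase that comes to 31.4 kcal/mol. On the height, the blind forecast of 28.0 kcal/mol for the barrier in electronic energy above the minimum at the reactant end of the path at B3LYP-D3(BJ)/def2-SVP in the gas phase came out 1.1 kcal/mol too low, which counts as a hit.

Where along the bond changes does the top stand? As to location, the blind forecast that the transition state would be late does not hold: judged by how far the bond changes have come, the transition state is central.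

What remains is the course of the bond changes from one end to the other. The forecast that the path would run in one stage holds: along the path the bonds change in one stage.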